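In `[CH3:1][OH:9].Fc1ccccc1[N:7]=[CH2:8]>>[CH2:1]=[O:9].Fc1ccccc1[NH:7][CH3:8]` the bonds to make are H1-C8 and H9-N7, and the bonds to break are H1-C1 and O9-H9. As drawn, from left to right, this step is an uncatalysed transfer of two hydrogens from an alcohol to an imine.

The alcohol is methanol, `[CH3:1][OH:9]`. C1 bears three hydrogens and a single bond to O9, and O9 bears one hydrogen, H9. H1 is one of the three hydrogens on C1; the other two stay on C1 and appear in none of the bond changes.

The imine is `[CH2:8]=[N:7]c1ccccc1F`. A double bond joins its methylene end, C8, to N7. C8 bears two hydrogens and N7 bears none. The other substituent on N7 is a six-membered benzene ring, joined through a ring carbon whose neighbour in the ring carries fluorine, so the fluorine stands ortho to the nitrogen. Neither the ring nor its fluorine has a bond among those that change.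

Each of the two hydrogens leaves one atom of the alcohol for one atom of the imine: H1 leaves C1 for C8, and H9 leaves O9 for N7. Both molecules on the left are neutral and so are both on the right; no formal charge is drawn anywhere. C1-O9 rises to a double bond, and C8-N7 drops to a single bond.

The right-hand side holds formaldehyde, `[CH2:1]=[O:9]`, with its new double bond between C1 and O9, and a secondary amine, `[CH3:8][NH:7]c1ccccc1F`, in which C8 is now a methyl carbon and N7 bears the former H9 beside the methyl group and the fluorinated ring.

Counted from the separated molecules; in this class two molecules meet at the saddle point; all at B3LYP-D3(BJ)/def2-SVP in the gas phase, the geometries and harmonic frequencies too. Added here is the change in zero-point energy, the energy that a molecule's vibrations keep even at absolute zero. The barrier goes from 16.8 kcal/mol in electronic energy to 15.3 kcal/mol with zero-point energy: by -1.5 kcal/mol. Over 76 counted reactions of the class: a median of -1.3 kcal/mol, -2.0 kcal/mol to -0.7 kcal/mol for four in five. What to try on a further reaction of the class: take off 1.3 kcal/mol, allow a margin of 0.7 kcal/mol; at least four cases in five stayed inside that. For this reaction the median correction gives 15.5 kcal/mol, the computed barrier 15.3 kcal/mol: a gap of 0.2 kcal/mol, inside the margin.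

How often such an estimate holds was counted on some computed cases of the class; for further cases it may hold less often.

B3LYP-D3(BJ)/def2-SVP puts this step's electronic barrier too low: on the same geometries ωB97M-V/def2-TZVP gives 28.1 kcal/mol.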